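Which groups sit on or next to the reacting atoms? Read them off this drawing: `CC(C)(C)[C@H]1C[C@H:7]2[CH:8]=[N:5][C@@H:3]1[N:1]=[N:2]2>>CC(C)(C)[C@H]1C[CH:7]=[CH:8][N:5]=[CH:3]1.[N:2]#[N:1]`. As drawn, from left to right, this step is a retro-Diels-Alder loss of dinitrogen from the bicyclic adduct of an azine and an alkene. Start with the reactant. Does the tert-butyl group stand on a reacting atom? No: it stands on the ring carbon next to C3, and a methylene carbon links that carbon to C7. C3 and C7 are the two bridgeheads, and each bears one hydrogen. What joins them? You count three bridges of two atoms each: N1 and N2, drawn with a double bond between them; C8 and N5, also drawn with a double bond; and the two saturated carbons. C3 carries N1 and N5, while C7 carries N2 and C8, and C8 bears one hydrogen. Each ring of the bicycle has six atoms. So what changes? C7-N2 breaks, and N1-C3 breaks. N1 and N2 leave as `N#N`, their bond now triple. C7-C8 rises to a double bond, C3-N5 rises to a double bond, and N5-C8 drops to a single bond. You are left with `CC(C)(C)[C@@H]1[CH:3]=[N:5][CH:8]=[CH:7]C1`, a six-membered ring of five carbons and N5. Gas phase, electronic energies, barriers from the reactant at its lowest located minimum; the geometries come from B3LYP-D3(BJ)/def2-SVP. This step's barrier reads 9.3 kcal/mol at M06-2X/def2-TZVP and 10.7 kcal/mol at ωB97M-V/def2-TZVP, a move by +1.4 kcal/mol. In its class, 376 steps computed alike, the same change comes to +1.3 kcal/mol in the median and to between +1.2 kcal/mol and +1.5 kcal/mol in eight of ten: this step lies inside that span. Add the class's median to a barrier at M06-2X/def2-TZVP: in eight of ten or more of these steps the sum lay within 0.2 kcal/mol of the barrier at ωB97M-V/def2-TZVP; on a next step of the class allow for as much. On this step itself the barrier at M06-2X/def2-TZVP lies 1.4 kcal/mol from the one at ωB97M-V/def2-TZVP; the median added brings it to 10.6 kcal/mol, 0.1 kcal/mol away: within the allowance. The 376 steps counted include this step.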